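What does the step `C=[C:5](C)[O:4][NH:8][N:3]=[O:2]>>C=[C:5](C)[N+:3](=[O:2])[NH:8][O-:4]` do to its bonds, how high is its barrier in two kinds of calculation, and what does that say for a next step of its kind? C5 bears a methyl group and a methylene end through its carbon-carbon double bond, and its third neighbour is O4, the oxygen that links it to N8. The class of this step gathers steps that start from one molecule, drawn from two public data sets and recomputed alike, in each of which, as here, a carbon-nitrogen bond forms and a carbon-oxygen bond breaks. For the class it counts which bonds change and which of them share an atom, nothing else in the molecule; no member has more than 10 non-hydrogen atoms. N8 carries one hydrogen and stands between O4 and N3. N3 is the nitrogen of a nitroso group: it bears O2 through a double bond, and N8 is its only other neighbour. O2 is a terminal oxygen. The reactant is an open-chain molecule with no ring and no formal charge on any atom. Along that chain C5 and N3 stand three bonds apart, with O4 and N8 between them. In this step C5-O4 breaks and C5-N3 forms, which takes the unit of C5, its methyl group and its methylene end from O4 over to N3. New in the product is the bond from N3 to C5: N3 now bears C5, O2 and N8 and a formal positive charge, and O4, bonded to N8 alone, bears a formal negative charge. Barriers from the minimum at the reactant end of the path, in electronic energy, in the gas phase, on geometries optimised at B3LYP-D3(BJ)/def2-SVP. At M06-2X/def2-TZVP this step's barrier is 57.4 kcal/mol, at ωB97M-V/def2-TZVP 55.2 kcal/mol: a move by -2.2 kcal/mol. The class's own record, 120 steps computed alike: a median move of -2.3 kcal/mol, eight of ten from -3.1 kcal/mol to -0.2 kcal/mol: this step lies inside that span. What to allow for on a next step of this class computed alike: 2.1 kcal/mol around the barrier at M06-2X/def2-TZVP with the class's median added, as in eight of ten or more of these steps. Taken as it is, this step's barrier at M06-2X/def2-TZVP misses the one at ωB97M-V/def2-TZVP by 2.2 kcal/mol; with the median added the sum reads 55.1 kcal/mol and misses by 0.1 kcal/mol: within the allowance. This step belongs to the 120 steps counted.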